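`FC(F)(F)/[C:3]([CH3:7])=[CH:6]/[CH:2]=[CH:1]/F`

Start with the drawing. C3 carries the trifluoromethyl group and a methyl carbon, C7, and H7 is one of the hydrogens on C7. C3-C6 and C2-C1 are drawn double, and C1, at the far end of the chain through C6 and C2, carries one fluorine.

As drawn: `FC(F)(F)/[C:3]([CH3:7])=[CH:6]/[CH:2]=[CH:1]/F>>FC(F)(F)[C:3](=[CH2:7])/[CH:6]=[CH:2]\[CH2:1]F`.

As drawn, from left to right, this step is a [1,5]-sigmatropic hydrogen shift.

H7-C7 breaks and H7-C1 forms. C7-C3 rises to a double bond and C6-C2 rises to a double bond, while C3-C6 drops to a single bond and C2-C1 drops to a single bond.

How hard should that be, from the structures alone? The forecaster reasoned that the move would be intrinsically slow because the hydrogen would have to travel a long way. It reasoned too that the carbon framework would have to bend into a ring. The trifluoromethyl group on C3 was expected to change this only slightly since it would take no direct part in the bonds that change. The fluorine on C1 should make that carbon slightly less willing to accept H7.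

And where should the step end? The forecaster reasoned that fluorine would prefer its vinylic place on C1 to a saturated carbon. It thought that the fluoromethyl group would cost stability by lying on the same side of the new C6-C2 double bond as the vinyl group bearing the trifluoromethyl group. Both effects should leave the product above the reactant.

Now the height of the barrier. The setting, unless another is named: electronic energy, ωB97M-V/def2-TZVP//B3LYP-D3(BJ)/def2-SVP, the gas phase, with a barrier measured from the reactant at its lowest located minimum. The saddle point stands at a 40.9 kcal/mol barrier at ωB97M-V/def2-TZVP//B3LYP-D3(BJ)/def2-SVP in the gas phase, in electronic energy, above the reactant at its lowest located minimum.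

The blind forecast of 37.0 kcal/mol for the barrier in electronic energy above the reactant at its lowest located minimum at ωB97M-V/def2-TZVP//B3LYP-D3(BJ)/def2-SVP in the gas phase proved 3.9 kcal/mol too low.

From which point is that counted? The path's reactant end is a starting point of its own, with a 38.2 kcal/mol barrier at ωB97M-V/def2-TZVP//B3LYP-D3(BJ)/def2-SVP in the gas phase, in electronic energy, above the minimum at the reactant end of the path.

What happens across levels? With the saddle point and the minima on both sides kept as optimised at B3LYP-D3(BJ)/def2-SVP, the barrier in electronic energy above the reactant at its lowest located minimum in the gas phase comes to 38.4 kcal/mol at B3LYP-D3(BJ)/def2-SVP, 40.7 kcal/mol at B3LYP/6-31G(d), 40.8 kcal/mol at M06-2X/6-311+G(d,p), 40.1 kcal/mol at ωB97X-D/def2-SVP and 40.9 kcal/mol at ωB97M-V/def2-TZVP. Taking each against the geometry's own level, going from B3LYP-D3(BJ)/def2-SVP to B3LYP/6-31G(d)//B3LYP-D3(BJ)/def2-SVP, in electronic energy in the gas phase, raises the barrier, counted from the reactant at its lowest located minimum, by 2.3 kcal/mol. Next, going from B3LYP-D3(BJ)/def2-SVP to M06-2X/6-311+G(d,p)//B3LYP-D3(BJ)/def2-SVP, in electronic energy in the gas phase, raises the barrier, counted from the reactant at its lowest located minimum, by 2.4 kcal/mol. Then, going from B3LYP-D3(BJ)/def2-SVP to ωB97X-D/def2-SVP//B3LYP-D3(BJ)/def2-SVP, in electronic energy in the gas phase, raises the barrier, counted from the reactant at its lowest located minimum, by 1.7 kcal/mol.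

Continuum media come last, one solvent at a time. Here, going from the gas phase to a conductor-like polarizable continuum model of toluene at B3LYP-D3(BJ)/def2-SVP, in electronic energy, moves the barrier, counted from the reactant at its lowest located minimum, by 0.2 kcal/mol: the two values count as about the same. Then, going from the gas phase to the SMD (solvation model based on density) continuum model of toluene at B3LYP-D3(BJ)/def2-SVP, in electronic energy, moves the barrier, counted from the reactant at its lowest located minimum, by 0.6 kcal/mol: the two values count as about the same. Switching solvent, going from the gas phase to a conductor-like polarizable continuum model of acetonitrile at B3LYP-D3(BJ)/def2-SVP, in electronic energy, moves the barrier, counted from the reactant at its lowest located minimum, by 0.4 kcal/mol: the two values count as about the same. And with the second model, going from the gas phase to the SMD (solvation model based on density) continuum model of acetonitrile at B3LYP-D3(BJ)/def2-SVP, in electronic energy, moves the barrier, counted from the reactant at its lowest located minimum, by 0.9 kcal/mol: the two values count as about the same.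

Last, where the step leads. The path closes with a reaction energy of 4.3 kcal/mol at ωB97M-V/def2-TZVP//B3LYP-D3(BJ)/def2-SVP in the gas phase, in electronic energy, between the minima at the two ends of the path. A second count shows a reaction energy of 6.3 kcal/mol at B3LYP-D3(BJ)/def2-SVP in the gas phase, in electronic energy, between the minima at the two ends of the path. A third count shows a reaction energy of 7.0 kcal/mol at ωB97M-V/def2-TZVP//B3LYP-D3(BJ)/def2-SVP in the gas phase, in electronic energy, between the reactant and the product, each at its lowest located minimum.

The blind forecast of 4.0 kcal/mol for the reaction energy in electronic energy between the reactant and the product, each at its lowest located minimum at ωB97M-V/def2-TZVP//B3LYP-D3(BJ)/def2-SVP in the gas phase proved 3.0 kcal/mol too low.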